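`[c:4]1([c:1](-[c:9]2[c:7]3c(cc[cH:3]2)ccc[cH:2]3)[o:6]c2c(c1=O)c(cc(c2)Br)Br)[OH:5]`

On the board we have a pyranone ring fused to a benzene ring that carries a pair of bromines, and a single bond runs from C1 of the pyranone to C9 of a naphthalene. We write it out in full: `[c:4]1([c:1](-[c:9]2[c:7]3c(cc[cH:3]2)ccc[cH:2]3)[o:6]c2c(c1=O)c(cc(c2)Br)Br)[OH:5]`. We read the moving part straight off the labels: it is the C1-C9 bond, with the pyranone on its C1 end and the naphthalene on its C9 end. What happens here is the passage of two joined aromatic rings through a common plane. The ring skeletons stay whole throughout, and the form at the end of the path is drawn exactly like the form at its start. The origin of geometries and energies is OrbMol v2, which is a neural network potential. Next to the axis, O6 is bare, C4 bears a hydroxy group, C3 bears a hydrogen and C7 belongs to a fused ring. At the top of the barrier C4 faces C3 and O6 faces C7.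

The forecaster looked at the naphthalene side and picked out H2, the peri hydrogen reaching toward the partner ring, as the main source of crowding, with H3 on C3 as the ordinary neighbour. The partner ring seemed to offer unusually small flanking groups: O6 carried no hydrogen at all, and the hydroxyl on C4 was taken to keep its hydrogen locked toward the neighbouring carbonyl, leaving its lone pairs facing outward. The crossing in question therefore looked like the kind one, with H2 meeting O6 and H3 meeting O5, both contacts being hydrogen against oxygen lone pairs, weakly attractive at moderate distance though compressed when flat. The forecaster reasoned that a plain aryl naphthalene with carbon-hydrogen neighbours would pay far more, as the oxygen contacts here were softer and flattening recovered conjugation between the electron-rich naphthalene and the electron-poor pyranone. The remote bromines were set aside as minor, apart from a slight lift in acceptor character. From this came a minimum clearly twisted, though less so than in hydrocarbon analogues, and a modest barrier with some in-plane bending at the crossing.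

Now we walk the computed path, following H3 and H2 as the naphthalene swings past the pyranone. The twist of one ring against the other moves from about 55° through 0° at the top of the barrier to about 55°. The forecast of 50° for the twist at the start was about 5° too narrow. At the top of the barrier the dihedral angle C4-C1-C9-C7 comes to 180°. On the edge where C4 faces C3, the closest contact at the top of the barrier is O5···H3 at 1.98 Å. Where O6 passes C7, the nearest approach is O6···H2 at 2.04 Å. What happens to the axis itself as the rings pass? C1-C9 stands at 1.48 Å at the top of the barrier, against 1.47 Å in the starting form and 1.47 Å in the final form. And how does the hinge at C1 respond? In the starting form the angle O6-C1-C9 is 113°, at the top of the barrier 114°, in the final form 113°. What does the passage cost?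

The zero is the starting minimum, in gas-phase electronic energy. The path climbs over a barrier of 5.8 kcal/mol. The barrier belongs to one starting conformer. For the barrier the guess stood at 5.5 kcal/mol, 0.3 kcal/mol too low. The potential mimics ωB97M-V with def2-TZVPD. End minus start comes to 0.0 kcal/mol, and the two count as level. The passage with C4 facing C7 was not computed.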